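Question: given that partner A is `C[C:5](=[O:3])O`, which bears O3 and C5, and partner B is `C[O:8][CH:7](C)[CH3:1]`, which bears C1, H1, C7 and O8, how high is the barrier of the step that yields `C=CC` and `COC(C)(O)O`, and what does its transition state look like?

The forecaster thought from its first look at the two structures that this step should be hard. H1 would have to leave an unactivated methyl group, and the forecaster reasoned that the C1-H1 bond should be strong and only weakly polarised. It reasoned that O8 should be a poor nucleophile toward a carbonyl carbon deactivated by its hydroxyl group. It expected the C7-O8 bond at a secondary carbon to resist breaking without help. The forecaster reasoned that the product side should lie uphill, with a strong carbon-oxygen single bond and a carbon-hydrogen bond traded for a carbon-carbon double bond and a carbon carrying three oxygens. It concluded that the barrier should be of the kind met in thermal pericyclic fragmentations of unactivated ethers. The forecaster reasoned that an uphill step with strong breaking bonds should have a late transition state. It pictured C1-H1 noticeably stretched and O8-C5 already fairly short and approaching a real bond.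

The drawn structures fix the bookkeeping. H1 passes from C1 to O3, O8 passes from C7 to C5, C7-C1 rises to a double bond and C5-O3 drops to a single bond. The atoms O3, H1, C1, C7, O8 and C5 make up the ring of six at the saddle point.

For the numbers that follow, energies are given in electronic energy at ωB97M-V/def2-TZVP//B3LYP-D3(BJ)/def2-SVP in the gas phase, unless something else is named, and a barrier is counted from the complex of the two partners. The saddle point has a single imaginary frequency of 1128i cm-1, and along the path the bonds change in one stage. Of the stretching of the four forming and breaking bonds in the imaginary mode, H1-O3 makes up 50%; of the stretching of the four forming and breaking bonds in the imaginary mode, C1-H1 makes up 46%.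

The height of the saddle point can be split into the work of deforming each partner and the interaction of the deformed pair. The electronic distortion energy of partner B at B3LYP-D3(BJ)/def2-SVP in the gas phase, 58.1 kcal/mol, is larger than that of partner A, 26.8 kcal/mol. The 26.8 kcal/mol of electronic energy to distort partner A, the 58.1 kcal/mol of electronic energy to distort partner B and the electronic interaction energy of -27.2 kcal/mol between them add up to the barrier of 57.7 kcal/mol in electronic energy above the separated molecules at B3LYP-D3(BJ)/def2-SVP in the gas phase. Next comes a barrier of 68.3 kcal/mol in electronic energy above the complex of the two partners at M06-2X/def2-TZVP//B3LYP-D3(BJ)/def2-SVP in the gas phase. Last comes a barrier of 67.3 kcal/mol in electronic energy above the complex of the two partners at ωB97M-V/def2-TZVP//B3LYP-D3(BJ)/def2-SVP in the gas phase. The blind forecast of 56.0 kcal/mol for the barrier in electronic energy above the complex of the two partners at ωB97M-V/def2-TZVP//B3LYP-D3(BJ)/def2-SVP in the gas phase lies 11.3 kcal/mol under the calculated value.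

Now the geometry. For the new bond to the carbonyl carbon, the path ends with O8-C5 measuring 1.41 Å at the product end of the path, and the saddle point has O8-C5 measuring 1.67 Å at the transition state. The forecast of 1.80 Å for O8-C5 is 0.13 Å longer than the calculated value and counts as a hit. The breaking bond to the methyl hydrogen starts with C1-H1 measuring 1.10 Å at the reactant end of the path, and the saddle point has C1-H1 measuring 1.29 Å at the transition state. The forecast of 1.40 Å for C1-H1 is 0.11 Å longer than the calculated value. The other two bonds of the ring that form or break come out with H1-O3 measuring 1.33 Å and C7-O8 measuring 2.02 Å.

By bond order is meant the Wiberg bond order in the IAO basis, by charge the IAO charge, at B3LYP-D3(BJ)/def2-SVP. The frontier orbitals of the separated partners open this part of the answer: the gap from the HOMO of partner B to the LUMO of partner A at B3LYP-D3(BJ)/def2-SVP, 7.0 eV, is smaller than the gap from the HOMO of partner A to the LUMO of partner B at B3LYP-D3(BJ)/def2-SVP, 9.0 eV. Across the ring, partner B has given up 0.17 e of charge at the transition state, and partner A has taken up 0.17 e of charge at the transition state.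

How far have the bonds come at the saddle point? The two bonds that only change order stand at a C5-O3 bond order of 1.27 at the transition state and a C7-C1 bond order of 1.31. O8-C5 has made 62% of its change in bond order, and C7-O8 has made 60% of its change in bond order. H1-O3 has made 41% of its change in bond order, and C1-H1 has made 47% of its change in bond order. On average the four forming and breaking bonds stand at 53% of their change in bond order. The blind forecast that the transition state would be late does not hold: the saddle point is central.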